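The question: in the step `C[C:7](C)=[O+:8][O-:6].N#Cc1ccc(C[SH:4])cc1>>C[C:7](C)([O:8][OH:6])[S:4]Cc1ccc(C#N)cc1`, what is each molecule on the two sides, and which bonds between named atoms are new and which are gone?

At C7 of the left-hand molecule sit two methyl groups and a double bond to O8; O8 bears a positive formal charge and a single bond to O6, which bears a negative formal charge and nothing else. At S4 of the other molecule sit H4 and a methylene group, and that methylene group is attached to a benzene ring whose para position holds a cyano group.

The step drawn here, read from left to right, is an addition of the S-H bond of a single thiol molecule across a carbonyl oxide, computed in the gas phase.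

The left side has two separate molecules, the carbonyl oxide `C[C:7](C)=[O+:8][O-:6]` and the thiol `N#Cc1ccc(C[SH:4])cc1`; the right side has the single molecule `C[C:7](C)([O:8][OH:6])[S:4]Cc1ccc(C#N)cc1`. Two bonds form and one breaks. The new C7-S4 bond joins the central carbon of the carbonyl oxide to the sulfur of the thiol. H4 passes from S4 to O6: the S4-H4 bond is lost and the O6-H4 bond is new. C7-O8 drops to a single bond. On the product side, C7 carries four single bonds, to its two methyl groups, to O8 and to S4. O8 and O6 make up a hydroperoxy group on C7, with H4 as its hydrogen. The formal charges of O8 and O6 are gone, and the product is drawn neutral. S4 now stands between C7 and the methylene group, as the sulfur of a thioether.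

A reaction energy is the difference between the separate, relaxed molecules of the two sides; all energies are electronic energies in the gas phase; the two levels differ in how the energy is computed, not in the structures: the geometries are those of B3LYP-D3(BJ)/def2-SVP. This step's reaction energy is -43.3 kcal/mol at M06-2X/def2-TZVP and -42.3 kcal/mol at ωB97M-V/def2-TZVP: the reaction energy shifts by +1.0 kcal/mol. Over 92 counted steps of this class, the median shift is +0.9 kcal/mol, with eight of ten between +0.7 kcal/mol and +1.2 kcal/mol; this step, one of those counted, lies inside that span. For a further step in this class, the estimate of the reaction energy at ωB97M-V/def2-TZVP is the value at M06-2X/def2-TZVP plus 0.9 kcal/mol, usually to within 0.3 kcal/mol (how far that span reaches from its median); what the margin covers is the shift's spread among the counted steps, not the error of either level. Worked on this step, -43.3 kcal/mol plus 0.9 kcal/mol makes -42.4 kcal/mol, against -42.3 kcal/mol at ωB97M-V/def2-TZVP, a gap of 0.1 kcal/mol, inside the margin; without the median shift the two values lie 1.0 kcal/mol apart.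

How often such an estimate holds was counted on some computed cases of the class; for further cases it may hold less often.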